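Seeing `CC(C)[c:9]1[cH:8][c:4](O)[n:5][nH:6]1` go to `CC(C)[C:9]12[CH:8]=[C:4](O)[N:5]1[NH:6]2`, the forecaster thought first of a flat five-membered ring being tied across itself. The drawn change is plain enough. C9 carries the isopropyl group and sits between C8 and N6; C4 carries the hydroxyl group and sits between C8 and N5. The one new bond is C9-N5, and it closes a three-membered ring of C9, N5 and N6 that shares this bond with a four-membered ring of C9, C8, C4 and N5. With labels the step is `CC(C)[c:9]1[cH:8][c:4](O)[n:5][nH:6]1>>CC(C)[C:9]12[N:5]([C:4](O)=[CH:8]1)[NH:6]2`.

The forecaster reasoned that such a closure would have to pay for giving up the stabilization of the cyclic conjugated ring and for building two small fused rings. It reasoned that the isopropyl and hydroxyl groups would help only slightly against that cost. From this the forecaster concluded that the product should lie high above the reactant, and that the transition state should therefore come late and look like the bicycle. The forecaster pictured the C9 to N5 distance as something that should already be well on the way from its across-the-ring value toward a single bond. For the barrier the forecaster expected a very high number, and it reasoned that the two costs named above should set its size.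

Now the calculation, geometry before energy. The saddle point has the joining atoms, C9 and N5, in a ring of three with N6, which bridges them, and the calculation gives C9-N5 at 1.88 Å at the transition state, against C9-N5 at 1.47 Å at the product end of the path. A note to self on definitions: the bond orders are of Wiberg's kind, in the IAO basis and the charges are IAO charges, at B3LYP-D3(BJ)/def2-SVP. At the saddle point the calculation gives a bond order of 0.46 for C9-N5 at the transition state, and C9-N5 has made 40% of its change in bond order. Around the ring it gives a bond order of 1.03 for C9-C8, a bond order of 1.18 for N6-C9 and a bond order of 1.50 for C4-C8. Another ring bond comes out with a bond order of 1.14 for C4-N5. For the charges at the two atoms that join, the calculation gives a charge of 0.08 e on C9 at the reactant end of the path and a charge of 0.34 e on C9 at the transition state. On the nitrogen side it gives a charge of -0.33 e on N5 at the reactant end of the path and a charge of -0.43 e on N5 at the transition state. As for the course of the change, along the path the bonds change in one stage.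

Then the energies. Convention for these notes: energies are given in electronic energy at M06-2X/def2-TZVP//B3LYP-D3(BJ)/def2-SVP in the gas phase, unless something else is named, and a barrier is counted from the minimum at the reactant end of the path. For the whole step the calculation gives a reaction energy of 75.3 kcal/mol in electronic energy between the minima at the two ends of the path at M06-2X/def2-TZVP//B3LYP-D3(BJ)/def2-SVP in the gas phase. For the climb, on this one geometry the barrier in electronic energy above the minimum at the reactant end of the path in the gas phase comes to 100.7 kcal/mol at B3LYP-D3(BJ)/def2-SVP, 95.4 kcal/mol at ωB97M-V/def2-TZVP and 97.4 kcal/mol at M06-2X/def2-TZVP.

The verdicts, item by item. On the new bond's length: the blind forecast of 1.95 Å for C9-N5 at the transition state came out 0.07 Å too long, which counts as a hit. On where the saddle point lies along the path: the blind forecast that the transition state would be late does not hold: the transition state is early. On the barrier: the blind forecast of 72.0 kcal/mol for the barrier in electronic energy above the minimum at the reactant end of the path at M06-2X/def2-TZVP//B3LYP-D3(BJ)/def2-SVP in the gas phase came out 25.4 kcal/mol too low.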